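In `C[C:4](C)=[S+:1][O-:8].COC(OC)[C:3]#[C:5]C>>COC(OC)[C:3]1=[C:5](C)[O:8][S:1][C:4]1(C)C`, two methyl groups sit on C4 of the left-hand molecule, and the only other atom bonded to that carbon is S1. On the alkyne, C5 carries one methyl group, and C3 carries a carbon that bears two methoxy groups and one hydrogen.

The step drawn here, read from left to right, is a 1,3-dipolar cycloaddition of a sulfine (a thiocarbonyl oxide) to an alkyne.

The sulfine `C[C:4](C)=[S+:1][O-:8]` is a chain of three reacting atoms: C4 is double-bonded to S1, and S1 is single-bonded to O8. S1 carries a formal plus charge and O8 a formal minus charge, and the molecule as a whole is neutral. The alkyne `COC(OC)[C:3]#[C:5]C` has its triple bond between C3 and C5, and neither of these carbons bears a hydrogen. Its two ends differ, one with the methyl group and one with the carbon bearing the methoxy groups, and the sulfine has two different ends as well. The drawing settles which end meets which. C3, the end next to the methoxy-bearing carbon, meets C4, and C5, the methyl end, meets O8.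

Two bonds form, C4-C3 and O8-C5. The C4-S1 bond drops to a single bond, and the C3-C5 triple bond drops to a double bond. Every atom of both molecules stays in the one product, and the methyl groups and the methoxy groups keep the bonds they have as drawn.

The product `COC(OC)[C:3]1=[C:5](C)[O:8][S:1][C:4]1(C)C` holds a new ring that runs S1, C4, C3, C5, O8 and back to S1. In it C4 is a saturated carbon with its two methyl groups, and neither S1 nor O8 carries a formal charge.

Both barriers count from the separated molecules, at B3LYP-D3(BJ)/def2-SVP, with geometries and harmonic frequencies of that level, as ideal gases at 298.15 K and 1 atm each; in this class two molecules meet at the saddle point. A Gibbs free energy of activation adds to the electronic barrier the changes in zero-point energy, thermal enthalpy and, times minus the temperature, entropy. This reaction's barrier: 11.4 kcal/mol in electronic energy, 28.0 kcal/mol in free energy; the correction is +16.6 kcal/mol. By itself the entropy term is +16.0 kcal/mol: two molecules that moved freely are one unit at the saddle point, and that motion is now vibration. Four in five of 615 counted reactions of the class show a correction from +12.6 kcal/mol to +15.3 kcal/mol, median +13.8 kcal/mol; here it lies over that range. What to try on a further reaction of the class: add 13.8 kcal/mol, allow a margin of 1.5 kcal/mol; at least four cases in five stayed inside that. For this reaction the sum is 25.2 kcal/mol, the computed barrier 28.0 kcal/mol: a gap of 2.8 kcal/mol, outside the margin.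

How often such an estimate holds was counted on some computed cases of the class; for further cases it may hold less often.

Oxidised sulfur needs a larger basis than def2-SVP. This step's electronic barrier is better taken from ωB97M-V/def2-TZVP, which on the same geometries gives 21.4 kcal/mol.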